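`O=C1[C:6](=O)[O:2][CH:7]1[NH2:4]>>O=C([C:6](=O)[NH2:4])[CH:7]=[O:2]`

As drawn, the reactant is a four-membered ring lactone that carries a ketone group next to the lactone carbonyl and an amino group on the ring carbon next to the ring oxygen. The product is an open chain with a primary amide, a ketone and an aldehyde. C6-N4 forms, while C6-O2 and C7-N4 break.

Reactant end of the path, transition state, product end: in that order, the labelled atoms' IAO charges, at B3LYP-D3(BJ)/def2-SVP, in e: C6 0.45, 0.39, 0.38; O2 -0.39, -0.56, -0.34; C7 0.12, 0.18, 0.22; N4 -0.50, -0.42, -0.48.

O2 is the ring oxygen of the lactone, bonded to the carbonyl carbon C6 on one side and to the amino-bearing carbon C7 on the other; in the product it is the aldehyde oxygen. The computed charges show that of the three places it is at the transition state that O2 is most negative: by 0.17 e against the reactant end of the path, by 0.22 e against the product end.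

The Wiberg bond orders (IAO basis, at B3LYP-D3(BJ)/def2-SVP) of the bonds that change, again at the reactant end of the path, the transition state and the product end: C6-N4 0.01, 0.42, 1.25; C6-O2 1.06, 0.21, 0.00; C7-N4 1.15, 0.89, 0.00; C7-O2 0.80, 1.14, 1.92.

C6-O2 is the bond between the ring oxygen and the lactone carbonyl carbon, and C7-N4 holds the amino group on the ring. In the calculation, of the bonds that form or break, C6-O2, which breaks, has come furthest at the transition state, 81% of its change in bond order, and C7-N4, which breaks, least, 23%.

A synchronicity of 1 would mean that the bonds that form or break (C6-N4, C6-O2 and C7-N4) have all gone through the same share of their change in bond order at the transition state; it is 0.61, and the bonds that only change their order are not counted in it.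

Added up over the changing bonds that end at one atom, the Wiberg orders at the reactant end of the path, at the transition state and at the product end come to: O2 (C6-O2 and C7-O2): 1.86, 1.35, 1.92, lowest at the transition state.

Where a labelled atom with two or more changing bonds is more negative at the transition state than at either end of the path, the sum of these bonds' orders is lowest at the transition state, by 0.10 or more against both ends, in 95 of every 100 such atoms in the steps computed for this set as this one was, neither lowest nor highest by that much in 5, and highest in 0; O2 belongs to the 95 with the lowest sum at the transition state.

The reacting atoms C6, O2, C7 and N4 form a ring of four atoms at the transition state, across which the amino nitrogen passes from C7 to C6. For this step the calculation gives a 48.7 kcal/mol barrier in electronic energy above the minimum at the reactant end of the path at ωB97M-V/def2-TZVP//B3LYP-D3(BJ)/def2-SVP in the gas phase.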